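In `C=C[CH:9]=[CH2:6].C=[CH:4][O:2]N>>C=C[CH:9]([CH2:6][O:2]N)[CH:4]=C`, a vinyl group sits on C9 and the methylene end C6 lies next to it, while in the partner a vinyl carbon, C4, bears O2, and O2 bears an amino group. The steps of one class all share one pattern of changing bonds between the same elements; in this step a carbon-carbon bond forms, a carbon-oxygen bond forms, a carbon-oxygen bond breaks and a carbon-carbon double bond becomes a single bond; the members are steps that start from two molecules, taken from a public data set and computed anew. For the class it counts which bonds change and which of them share an atom, nothing else in the molecules; no member has more than 10 non-hydrogen atoms. The diene `C=C[CH:9]=[CH2:6]` is butadiene, a chain of four carbons with two double bonds; C9 is an inner carbon with one hydrogen, and C6 is a terminal carbon with two. The partner `C=[CH:4][O:2]N` is a neutral open chain of carbon, carbon, oxygen and nitrogen; its C4 bears one hydrogen and a double bond to a terminal methylene. Oxygen O2 passes from C4 to C6: O2-C4 breaks and O2-C6 forms. C4 is bonded to C9 as the new bond C4-C9 forms, and C9-C6 drops to a single bond. At the saddle point the reacting atoms C4, C9, C6 and O2 form a ring of four atoms. In the product, C9 is a saturated carbon bearing one hydrogen, two vinyl groups and the methylene C6, and C6 now bears O2 with its amino group. On geometries from B3LYP-D3(BJ)/def2-SVP throughout: electronic energies in the gas phase, with barriers from the separated molecules. This step's barrier reads 70.4 kcal/mol at M06-2X/def2-TZVP and 69.2 kcal/mol at ωB97M-V/def2-TZVP, a move by -1.2 kcal/mol. For that change the class's median is -2.8 kcal/mol over 179 steps computed alike; eight of ten lie between -4.1 kcal/mol and -1.7 kcal/mol; this step lies over the upper end of that span. The barrier at ωB97M-V/def2-TZVP of a next step computed alike is estimated by its barrier at M06-2X/def2-TZVP with the class's median added, give or take 1.3 kcal/mol: it held in eight of ten or more of these steps. Taken as it is, this step's barrier at M06-2X/def2-TZVP misses the one at ωB97M-V/def2-TZVP by 1.2 kcal/mol; with the median added the sum reads 67.6 kcal/mol and misses by 1.6 kcal/mol: outside the allowance; for this one step adding the median widens the miss. This step is itself among the 179 steps counted.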